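Notes to self on what "the barrier" means for this cycloaddition. Start from the drawn structures: `CO[C:6]([CH:3]=[CH2:5])=[CH2:9].O=C[C:7](Br)=[CH2:2]>>CO[C:6]1=[CH:3][CH2:5][CH2:2][C@@:7](Br)(C=O)[CH2:9]1`. The diene `[CH2:5]=[CH:3][C:6](=[CH2:9])OC` carries a methoxy group on C6, the inner carbon that sits between C3 and the methylene end C9. The other methylene end is C5. The dienophile `[CH2:2]=[C:7](Br)C=O` has both a bromine and an aldehyde group on C7, while C2 is a plain methylene end. C5-C2 forms and C9-C7 forms, so a six-membered ring closes. C3-C6 rises to a double bond, while C3-C5, C6-C9 and C2-C7 drop to single bonds. C7 ends up with four different neighbours in the product. The path studied here is the exo one with the aldehyde carbonyl group s-cis to the C2-C7 double bond, and the reacting atoms make a ring of six at the saddle point.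

The forecaster reasoned that the methoxy group pushes density toward the diene ends. It reasoned that the aldehyde pulls density from C2, and that this pairing should give a stabilised saddle point. The forecaster thought that such a pair should have a barrier typical of activated cases, and that the exo path should lie somewhat above the best endo one. For the reaction energy the forecaster argued that trading two pi bonds for two sigma bonds should release a lot of energy, and that the fully substituted C7 should take some of it back.

Convention before any energy: unless something else is named, an energy here is an electronic energy at ωB97M-V/def2-TZVP on geometries from B3LYP-D3(BJ)/def2-SVP in the gas phase, and a barrier is counted from the separated molecules. For the saddle point the calculation finds an 18.0 kcal/mol barrier in electronic energy above the separated molecules at ωB97M-V/def2-TZVP//B3LYP-D3(BJ)/def2-SVP in the gas phase. The blind forecast of 18.0 kcal/mol for the barrier in electronic energy above the separated molecules at ωB97M-V/def2-TZVP//B3LYP-D3(BJ)/def2-SVP in the gas phase came out exactly right, which counts as a hit. On the energy of the whole step, the blind forecast of -37.0 kcal/mol for the reaction energy in electronic energy between the separate, relaxed molecules of the two sides at ωB97M-V/def2-TZVP//B3LYP-D3(BJ)/def2-SVP in the gas phase came out 12.2 kcal/mol too high.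

Now the same saddle point in other kinds of energy. With vibrations in the ground state, going from electronic energy to electronic energy with zero-point energy at B3LYP-D3(BJ)/def2-SVP in the gas phase raises the barrier, counted from the separated molecules, by 1.6 kcal/mol. The enthalpy of activation is the enthalpy of the saddle point minus that of the starting molecules, thermal terms included. Here going from electronic energy to enthalpy at B3LYP-D3(BJ)/def2-SVP in the gas phase moves the barrier, counted from the separated molecules, by 1.0 kcal/mol, which counts as about the same. The next kind gives a 32.6 kcal/mol barrier in free energy (harmonic, 1 atm) above the separated molecules at ωB97M-V/def2-TZVP//B3LYP-D3(BJ)/def2-SVP in the gas phase. Treating the low modes differently leads to a 33.4 kcal/mol barrier in free energy (low modes after Grimme, 1 atm) above the separated molecules at ωB97M-V/def2-TZVP//B3LYP-D3(BJ)/def2-SVP in the gas phase. Changing the standard state of the harmonic value leaves a 30.7 kcal/mol barrier in free energy (harmonic, 1 M) above the separated molecules at ωB97M-V/def2-TZVP//B3LYP-D3(BJ)/def2-SVP in the gas phase.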